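`[H]/[N:8]=[C:6](\O)[C:2](=C)[C:1](=O)[NH2:5]`

The ring comes to mind at once. At the saddle point the reacting atoms form a ring of six atoms: N8, C6, C2, C1, N5 and H5. I walk round it, starting from the reactant, `[H]/[N:8]=[C:6](\O)[C:2](=C)[C:1]([NH2:5])=O`. N8 is double-bonded to C6, and C6 also bears a hydroxyl group. C2 bears a methylene end and links C6 to C1. C1 carries the oxygen and N5.

Now I commit to the changes. N5-H5 breaks. N8-H5 forms. So the hydrogen crosses the ring from one nitrogen to the other. C1-C2 breaks as well, and that opens the skeleton. C1-N5 rises to a double bond. C6-C2 rises to a double bond. C6-N8 drops to a single bond. The product side holds two molecules: `C=C=C(N)O` and `N=C=O`.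

I have the structures of the saddle point and of the minima on both sides, all optimised at B3LYP-D3(BJ)/def2-SVP. Every other level is a single point on those structures. Three questions are open. How high is the barrier? How far does that number differ from level to level? What is the reaction energy at each level?

I need a convention for the energies. Barriers are counted from the minimum at the reactant end of the path; unless something else is named they are given in electronic energy, in the gas phase, at B3LYP-D3(BJ)/def2-SVP.

I start where the structures were made. The calculation gives a 49.2 kcal/mol barrier in electronic energy above the minimum at the reactant end of the path at B3LYP-D3(BJ)/def2-SVP in the gas phase. Now the single points, one functional after another. The first returns a 48.7 kcal/mol barrier in electronic energy above the minimum at the reactant end of the path at B3LYP/def2-SVP//B3LYP-D3(BJ)/def2-SVP in the gas phase. The second returns a 49.9 kcal/mol barrier in electronic energy above the minimum at the reactant end of the path at M06-2X/def2-TZVP//B3LYP-D3(BJ)/def2-SVP in the gas phase.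

Now the two ends of the path, in the same order. Here I find a 38.1 kcal/mol reaction energy in electronic energy between the minima at the two ends of the path at B3LYP-D3(BJ)/def2-SVP in the gas phase. Next comes a 36.6 kcal/mol reaction energy in electronic energy between the minima at the two ends of the path at B3LYP/def2-SVP//B3LYP-D3(BJ)/def2-SVP in the gas phase. Then I reach a 36.1 kcal/mol reaction energy in electronic energy between the minima at the two ends of the path at M06-2X/def2-TZVP//B3LYP-D3(BJ)/def2-SVP in the gas phase.

Back to the barrier, for the shifts. I keep the order of levels I used. Set against B3LYP-D3(BJ)/def2-SVP, B3LYP/def2-SVP//B3LYP-D3(BJ)/def2-SVP moves the barrier, counted from the minimum at the reactant end of the path, by 0.5 kcal/mol, which counts as about the same, both in electronic energy in the gas phase. One single point remains. Set against B3LYP-D3(BJ)/def2-SVP, M06-2X/def2-TZVP//B3LYP-D3(BJ)/def2-SVP moves the barrier, counted from the minimum at the reactant end of the path, by 0.7 kcal/mol, which counts as about the same, both in electronic energy in the gas phase.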